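All four paths start from the same two molecules, the diene `[CH2:1]=[CH:5][C:6](=[CH2:7])C#N` and the aldehyde `[O:9]=[CH:8]c1cccs1`, and all four join them into a six-membered ring that holds one oxygen atom. In the diene, C1 and C7 are the two terminal methylene carbons, C5 stands between C1 and C6, and C6 carries the cyano group. In the aldehyde, C8 carries the thiophene ring and is double-bonded to O9. On every path, C5-C6 rises to a double bond, while C1-C5, C6-C7 and C8-O9 each drop to a single bond.

The fork lies in which ends meet. On the meta paths, C7-C8 and C1-O9 form, as in `N#C[C:6]([CH:5]=[CH2:1])=[CH2:7].c1csc([CH:8]=[O:9])c1>>N#C[C:6]1=[CH:5][CH2:1][O:9][C@H:8](c2cccs2)[CH2:7]1`. Reading round the new ring from C6, the atoms then run C5, C1, O9, C8, C7. On the para paths, C1-C8 and C7-O9 form instead, and the same reading gives C5, C1, C8, O9, C7. Each connection goes by two names, exo and endo, and the two products of a pair are drawn as mirror images: exo meta leads to `N#CC1=CCO[C@H](c2cccs2)C1`, endo para to `N#CC1=CC[C@@H](c2cccs2)OC1`, exo para to `N#CC1=CC[C@H](c2cccs2)OC1` and endo meta to `N#CC1=CCO[C@@H](c2cccs2)C1`. The configuration drawn at C8 is arbitrary, since each path gives both enantiomers. How long are the forming bonds at each transition state? How high is each barrier, and how do connection and name bear on it? How far has each new bond come?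

At each of the four transition states, the reacting atoms form a ring of six atoms. By bond order is meant the Wiberg bond order in the IAO basis, by charge the IAO charge, at B3LYP-D3(BJ)/def2-SVP. On the exo meta path, the calculation places the forming bonds at 2.15 Å for C7-C8 and 1.91 Å for C1-O9 at the transition state of the exo meta path, with a charge of -0.41 e on O9. The level is ωB97M-V/def2-TZVP//B3LYP-D3(BJ)/def2-SVP in the gas phase and the energies are given in electronic energy, unless something else is named; a barrier is counted from the separated molecules. This path has a 28.6 kcal/mol barrier in electronic energy above the separated molecules at ωB97M-V/def2-TZVP//B3LYP-D3(BJ)/def2-SVP in the gas phase on the exo meta path.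

Turning to the para connection, the optimised saddle point has 2.30 Å for C1-C8 and 1.78 Å for C7-O9 at the transition state of the endo para path, with a charge of -0.39 e on O9. This structure stands at a 25.2 kcal/mol barrier in electronic energy above the separated molecules at ωB97M-V/def2-TZVP//B3LYP-D3(BJ)/def2-SVP in the gas phase on the endo para path. Its exo partner shows 2.39 Å for C1-C8 and 1.77 Å for C7-O9 at the transition state of the exo para path, with a charge of -0.36 e on O9. Here the calculation arrives at a 27.6 kcal/mol barrier in electronic energy above the separated molecules at ωB97M-V/def2-TZVP//B3LYP-D3(BJ)/def2-SVP in the gas phase on the exo para path. Back on the meta connection, the remaining structure has 2.12 Å for C7-C8 and 1.90 Å for C1-O9 at the transition state of the endo meta path, with a charge of -0.41 e on O9. This path comes to a 26.9 kcal/mol barrier in electronic energy above the separated molecules at ωB97M-V/def2-TZVP//B3LYP-D3(BJ)/def2-SVP in the gas phase on the endo meta path.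

How do the paths stand against one another? The endo para path is favoured over the endo meta path, of the paths computed: going from the endo para path to the endo meta path raises the barrier in electronic energy above the separated molecules at ωB97M-V/def2-TZVP//B3LYP-D3(BJ)/def2-SVP in the gas phase by 1.7 kcal/mol, from 25.2 kcal/mol to 26.9 kcal/mol. The four barriers span a range of 3.4 kcal/mol between the lowest and the highest value of the barrier in electronic energy above the separated molecules at ωB97M-V/def2-TZVP//B3LYP-D3(BJ)/def2-SVP in the gas phase in the series.

What does the name do at a fixed connection? On the para connection, the barrier in electronic energy above the separated molecules at ωB97M-V/def2-TZVP//B3LYP-D3(BJ)/def2-SVP in the gas phase on the endo para path, 25.2 kcal/mol, is lower than that on the exo para path, 27.6 kcal/mol. On the meta connection, the barrier in electronic energy above the separated molecules at ωB97M-V/def2-TZVP//B3LYP-D3(BJ)/def2-SVP in the gas phase on the endo meta path, 26.9 kcal/mol, is lower than that on the exo meta path, 28.6 kcal/mol. Across both connection and name, the barrier in electronic energy above the separated molecules at ωB97M-V/def2-TZVP//B3LYP-D3(BJ)/def2-SVP in the gas phase on the exo para path, 27.6 kcal/mol, and that on the endo meta path, 26.9 kcal/mol, are about the same.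

How do the four products compare in energy? In rising order of the reaction energy in electronic energy between the separate, relaxed molecules of the two sides at ωB97M-V/def2-TZVP//B3LYP-D3(BJ)/def2-SVP in the gas phase: the exo meta path, -24.3 kcal/mol, and the endo meta path, -23.7 kcal/mol, and the endo para path, -23.5 kcal/mol, and the exo para path, -23.5 kcal/mol, about the same. The gap between the enantiomeric meta products can only come from the conformers computed.

Where on the path do the saddle points stand? The transition state is central in all four paths. The two new bonds of each path remain to be compared. On the para connection, at the transition state of the endo para path, C1-C8 is less advanced than C7-O9, and C7-O9 is further along than C1-C8 at the transition state of the exo para path. On the meta connection, at the transition state of the exo meta path, C1-O9 and C7-C8 are about equally far along, and at the transition state of the endo meta path, C1-O9 and C7-C8 are about equally far along.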